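Notes to self, both reactions as drawn: the trifluoromethyl member, `FC(F)(F)[C:5]([CH:2]=[C:1]=[O:7])=[O:9].[CH2:4]=[O:3]>>FC(F)(F)[C:5]1=[CH:2][C:1](=[O:7])[O:3][CH2:4][O:9]1`, and the bromo member, `Br[C:5]([CH:2]=[C:1]=[O:7])=[O:9].[CH2:4]=[O:3]>>Br[C:5]1=[CH:2][C:1](=[O:7])[O:3][CH2:4][O:9]1`. The two reactions shown share their class: either one, taken from left to right as drawn, is a [4+2] cycloaddition of an alpha-oxoketene with a carbonyl compound to a 1,3-dioxin-4-one.

One swap separates the two: the trifluoromethyl member has a trifluoromethyl group on C5, and the bromo member has a bromine atom there. Left-hand side of each: two molecules. One is the alpha-oxoketene, with C1 double-bonded to both C2 and O7, and with C2 joined to C5, which is double-bonded to O9. The other is the carbonyl compound, with C4 double-bonded to O3. Right-hand side of each: one molecule with a six-membered ring. Going round that ring: C5, C2, C1, O3, C4, O9, then back to C5. Two bonds form, the same ones in both members: O9-C4 and C1-O3. O9-C5, C2-C1 and C4-O3 each drops to a single bond, and C5-C2 rises to a double bond. The changed group sits directly on C5, an atom whose bonds change. On the left-hand side, C5 is the carbonyl carbon bearing O9. On the right-hand side, C5 is a ring carbon, double-bonded to C2 and next to O9, one end of the new bond O9-C4.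

Structures are not part of the comparison: reactants and products are those optimised at B3LYP-D3(BJ)/def2-SVP for both levels; gas phase and electronic energy are common to the four reaction energies; one definition serves both members: right-hand side less left-hand side, taken between the separate, relaxed molecules of the two sides; lower means more negative or less positive, and a lower member is named only where the two differ by more than 1.0 kcal/mol. The trifluoromethyl member has a reaction energy of -35.2 kcal/mol at B3LYP-D3(BJ)/def2-SVP, the bromo member one of -23.9 kcal/mol; the two differ by 11.3 kcal/mol, with the trifluoromethyl member the lower. For the reaction energy at B3LYP-D3(BJ)/def2-TZVP the calculation returns -28.8 kcal/mol for the trifluoromethyl member and -17.8 kcal/mol for the bromo member, so that the trifluoromethyl member lies 11.0 kcal/mol lower. Subtracting the trifluoromethyl member's reaction energy from the bromo member's gives the energy of a formal exchange: the bromo member's reaction forwards, the trifluoromethyl member's backwards. On going from B3LYP-D3(BJ)/def2-SVP to B3LYP-D3(BJ)/def2-TZVP the reaction energy of the trifluoromethyl member shifts by +6.4 kcal/mol, the one of the bromo member by +6.1 kcal/mol; with its sign, the difference is +11.3 kcal/mol before and +11.0 kcal/mol after the change, 0.3 kcal/mol apart. From 468 reactions of this class 824 pairs were formed and counted: this change of level shifts a reaction energy by 7.5 kcal/mol and the difference within a pair by 0.5 kcal/mol, median sizes; in eight pairs out of ten the difference changes by at most 1.0 kcal/mol; ranking is possible at B3LYP-D3(BJ)/def2-SVP for 551 pairs: at B3LYP-D3(BJ)/def2-TZVP the ranking comes out the same in 502, opposite in none, too close to call in 49; this pair is part of that count. Given a further pair from this class, the difference at B3LYP-D3(BJ)/def2-SVP serves as the estimate at B3LYP-D3(BJ)/def2-TZVP, to within 1.0 kcal/mol eight times out of ten; the ranking is kept in 502 of 551 ranked pairs; for a single reaction energy the median shift is 7.5 kcal/mol, two times the difference's 0.5 kcal/mol or more; the counts compare one setting with the other and give no verdict on either level. Held against that rule, this pair's difference changes by 0.3 kcal/mol, within the rule's 1.0 kcal/mol; at B3LYP-D3(BJ)/def2-SVP as at B3LYP-D3(BJ)/def2-TZVP, the lower reaction energy belongs to the trifluoromethyl member.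

How often such an estimate holds was counted on some computed cases of the class; for further cases it may hold less often.

The reaction energies are better taken from ωB97M-V/def2-TZVP, which on the same geometries gives -34.1 kcal/mol for the trifluoromethyl member and -24.6 kcal/mol for the bromo member.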